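Groups at the reacting atoms, read off the drawing `CC(C)C[C:1]1=[CH:5][C@H:4](C)[N:6]=[N:2][CH2:3]1>>CC(C)C[C:1](/[CH:5]=[CH:4]/C)=[CH2:3].[N:6]#[N:2]`: C4 carries a methyl group and one hydrogen and is a stereocentre, C3 is a plain methylene, and C1 carries an isobutyl group. N2 and N6 carry no substituent at all.

As drawn, from left to right, this step is a retro-Diels-Alder loss of dinitrogen from a 3,6-dihydropyridazine to a diene.

On the left stands a single molecule, a six-membered ring made of four carbons and two nitrogens. It holds two double bonds, C1-C5 and N2-N6. N6 is joined to C4 and N2 is joined to C3. On the right stand two molecules: the open-chain diene `[CH2:3]=[C:1](/[CH:5]=[CH:4]/C)CC(C)C` and dinitrogen `[N:6]#[N:2]`. Two bonds break, C4-N6 and C3-N2, and both are ring bonds: the ring opens at two places and the N2-N6 unit leaves as a molecule of its own. C1-C3 and C4-C5, drawn single in the ring, each rise to a double bond, and these are the two double bonds of the diene. C5-C1 drops to a single bond and links them. N2-N6, double in the ring, is the triple bond of dinitrogen on the right. C3 ends as the terminal methylene of the diene. The stereocentre at C4 is gone: C4 is now an alkene carbon, and C4-C5 is drawn trans, with the methyl group and C1 on opposite sides.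

Each reaction energy is the difference between the separate, relaxed molecules of the two sides: what the product side has, less what the reactant side has; energies, geometries and harmonic frequencies alike come from B3LYP-D3(BJ)/def2-SVP, gas phase; the class is one in which one molecule becomes two; 298.15 K, every species an ideal gas at 1 atm. A correction of -14.7 kcal/mol leads from this step's reaction energy of -30.9 kcal/mol in electronic energy to -45.6 kcal/mol in free energy. The entropy term alone comes to -12.5 kcal/mol: two molecules move and turn freely where one did, and what was vibration is now free motion; the rest of the correction, -2.2 kcal/mol, is zero-point energy and thermal enthalpy. Over all 8,144 computed steps in which one molecule becomes two, whatever their class, none larger than 24 non-hydrogen atoms, the median correction is -15.1 kcal/mol, four in five from -17.1 kcal/mol to -13.3 kcal/mol; for a step whose class is not counted, that gives: electronic reaction energy less 15.1 kcal/mol, margin 2.0 kcal/mol. That margin comes from the steps counted, most of which lose a small molecule, and does not hold for every class: many steps that split a molecule take off about 18 kcal/mol. Counting this class alone, 345 steps give a median correction of -14.8 kcal/mol, four in five between -15.4 kcal/mol and -14.1 kcal/mol; this step's own correction lies inside that range. To estimate the reaction energy in free energy of a further step of this class, take 14.8 kcal/mol off its electronic reaction energy and allow 0.7 kcal/mol, as far as that range reaches from the median; neither margin says how accurate a reaction energy is at this level: each measures the spread of the correction. The coarser rule, worked on this step, gives -46.0 kcal/mol where the calculation has -45.6 kcal/mol: 0.4 kcal/mol apart, inside the coarser rule's margin of 2.0 kcal/mol. By the class's rule the estimate is -30.9 kcal/mol less 14.8 kcal/mol, or -45.7 kcal/mol: a gap of 0.1 kcal/mol to the computed -45.6 kcal/mol, inside that rule's margin of 0.7 kcal/mol; on this step the class's rule is the closer of the two.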